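The bonds come before any energy: what has to be made and what has to be broken in `FC(F)(F)c1c[n:8][c:7]([N:9]=[N+:6]=[N-:4])s1>>FC(F)(F)c1c[n:8]2[n:4][n:6][n:9][c:7]2s1`? Read off the drawing, one new bond is needed, N8-N4, which joins the end nitrogen N4 of the azide to the ring nitrogen N8. It closes a five-membered ring of N8, N4, N6, N9 and C7, fused to the ring that holds sulfur and carries the trifluoromethyl group. No bond is lost outright. C7-N9, N9-N6, N6-N4 and C7-N8 remain bonds between the same atoms and change in order alone, though N6-N4, a double bond in the Kekulé forms of both sides, changes only in its computed order. As drawn, from left to right, this step is an azide-tetrazole ring closure.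

What has to be known before any energy can be weighed? Where the structures come from. The two minima and the saddle point between them were optimised at B3LYP-D3(BJ)/def2-SVP, and every other level below is a single point on them.

How high is the saddle point, and what separates the two sides? The level is B3LYP-D3(BJ)/def2-SVP in the gas phase and the energies are given in electronic energy, unless something else is named; a barrier is counted from the reactant at its lowest located minimum. The climb from the azide comes out as a 25.1 kcal/mol barrier in electronic energy above the reactant at its lowest located minimum at B3LYP-D3(BJ)/def2-SVP in the gas phase. The two sides are separated by an 8.6 kcal/mol reaction energy in electronic energy between the separate, relaxed molecules of the two sides at B3LYP-D3(BJ)/def2-SVP in the gas phase.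

Do those two numbers belong to the step, or to the level that produced them? Each has to be tested in turn. Keep the basis set and change the method: what then? The calculation now has a 25.7 kcal/mol barrier in electronic energy above the reactant at its lowest located minimum at B3LYP/def2-SVP//B3LYP-D3(BJ)/def2-SVP in the gas phase. Between the two sides stands a 9.6 kcal/mol reaction energy in electronic energy between the separate, relaxed molecules of the two sides at B3LYP/def2-SVP//B3LYP-D3(BJ)/def2-SVP in the gas phase. Set against B3LYP-D3(BJ)/def2-SVP, B3LYP/def2-SVP//B3LYP-D3(BJ)/def2-SVP moves the barrier, counted from the reactant at its lowest located minimum, by 0.6 kcal/mol, which counts as about the same, both in electronic energy in the gas phase.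

Now keep the method of the optimisation and change the basis set. The saddle point stands as a 21.7 kcal/mol barrier in electronic energy above the reactant at its lowest located minimum at B3LYP-D3(BJ)/6-31G(d)//B3LYP-D3(BJ)/def2-SVP in the gas phase. The two sides are separated by a 4.7 kcal/mol reaction energy in electronic energy between the separate, relaxed molecules of the two sides at B3LYP-D3(BJ)/6-31G(d)//B3LYP-D3(BJ)/def2-SVP in the gas phase. Set against B3LYP-D3(BJ)/def2-SVP, B3LYP-D3(BJ)/6-31G(d)//B3LYP-D3(BJ)/def2-SVP lowers the barrier, counted from the reactant at its lowest located minimum, by 3.5 kcal/mol, both in electronic energy in the gas phase.

What remains if functional and basis set are both exchanged? The climb comes out as a 23.0 kcal/mol barrier in electronic energy above the reactant at its lowest located minimum at ωB97M-V/def2-TZVP//B3LYP-D3(BJ)/def2-SVP in the gas phase. For the two sides there is a 1.8 kcal/mol reaction energy in electronic energy between the separate, relaxed molecules of the two sides at ωB97M-V/def2-TZVP//B3LYP-D3(BJ)/def2-SVP in the gas phase. Set against B3LYP-D3(BJ)/def2-SVP, ωB97M-V/def2-TZVP//B3LYP-D3(BJ)/def2-SVP lowers the barrier, counted from the reactant at its lowest located minimum, by 2.2 kcal/mol, both in electronic energy in the gas phase.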